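`O=[C:8]1[C@H:10]2[CH:3]=[C:11](Cl)[C@@H:7]([O:6]1)[CH:1]=[C:5]2c1cccs1>>O=[C:8]=[O:6].Cl[c:11]1[cH:3][cH:10][c:5](-c2cccs2)[cH:1][cH:7]1`

`C[C:11]1=[CH:3][C@@H:10]2[C:8](=O)[O:6][C@H:7]1[CH:1]=[C:5]2c1cccs1>>C[c:11]1[cH:3][cH:10][c:5](-c2cccs2)[cH:1][cH:7]1.O=[C:8]=[O:6]`

One class holds both reactions shown: taken from left to right as drawn, either one is a retro-Diels-Alder loss of carbon dioxide from the bicyclic adduct of a 2-pyrone and an alkyne.

Same in both drawings: a bridged lactone with a thiophene ring on C5, and the same atom labels throughout. The chloro member and the methyl member each start, on the left-hand side, from one molecule: a six-membered carbon ring spanned across two opposite corners by a lactone bridge. The ring runs C10, C3, C11, C7, C1, C5, with C3-C11 and C5-C1 drawn as double bonds, and the bridge runs from C10 through the carbonyl carbon C8 and O6 to C7. The right-hand side of each has two separate molecules: carbon dioxide, made of C8, O6 and the carbonyl oxygen, and a benzene ring bearing the thiophene. Two bonds break: C10-C8 and C7-O6. No bond joins a new pair of atoms on the right-hand side. O6-C8 rises to a double bond. C10-C3, C10-C5, C11-C7 and C7-C1 gain double-bond character, and C3-C11 and C5-C1 give up their localised double bonds as all six carbons join one benzene ring. The one group changed stands on C11: chlorine in the chloro member, a methyl group in the methyl member. On the left-hand side, C11 is a double-bond carbon next to C7, the carbon that loses O6, and two bonds away from C10. On the right-hand side, the group stands on the benzene ring at C11, opposite C5 and its thiophene, and next to C7.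

Reactants and products keep the structures optimised at B3LYP-D3(BJ)/def2-SVP, at whichever level their energy is computed; lower means more negative or less positive, and a lower member is named only where the two differ by more than 1.0 kcal/mol; right-hand side less left-hand side, taken between the separate, relaxed molecules of the two sides: that is either member's reaction energy; the four reaction energies are electronic energies, computed for the gas phase.

At M06-2X/def2-TZVP the reaction energy of the chloro member is -46.5 kcal/mol and that of the methyl member -43.5 kcal/mol; the two differ by 3.0 kcal/mol, with the chloro member the lower.

The chloro member's reaction energy at ωB97M-V/def2-TZVP amounts to -44.0 kcal/mol, the methyl member's to -41.1 kcal/mol: a difference of 2.9 kcal/mol, and the chloro member lies lower.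

The difference, the methyl member's reaction energy less the chloro member's, is itself a reaction energy: that of a formal exchange, the methyl member's reaction run forwards and the chloro member's run backwards.

From M06-2X/def2-TZVP to ωB97M-V/def2-TZVP, +2.5 kcal/mol is the shift of the chloro member's reaction energy and +2.4 kcal/mol that of the methyl member's: the difference goes from +3.0 kcal/mol to +2.9 kcal/mol, a change of 0.1 kcal/mol.

The count for this class covers 326 pairs built from 245 reactions: signs aside, the median is 2.7 kcal/mol for a reaction energy's shift and 0.2 kcal/mol for a difference's change, and 0.3 kcal/mol bounds the change in eight pairs out of ten; a lower member is named at M06-2X/def2-TZVP in 242 pairs; at ωB97M-V/def2-TZVP that member stays lower in 228, gives way in none, and the call is too close in 14; this pair is part of that count.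

On a further pair from this class, the difference at M06-2X/def2-TZVP is kept as the estimate at ωB97M-V/def2-TZVP, with 0.3 kcal/mol either way covering eight cases out of ten; the lower member stays the lower in 228 of 242 pairs that can be ranked; one reaction energy alone shifts by 2.7 kcal/mol in the median, at least double the 0.2 kcal/mol of a difference; agreement between the two settings is counted; the accuracy of either level is a separate matter.

Carried over unchanged, this pair's difference would be off by 0.1 kcal/mol, within the 0.3 kcal/mol allowed; and the chloro member keeps the lower reaction energy from M06-2X/def2-TZVP to ωB97M-V/def2-TZVP.

How often such an estimate holds was counted on some computed cases of the class; for further cases it may hold less often.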